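`CC(C)C[C:8]1=[CH:4][O:1][C:7]1(C)C`

Notes to self: one small ring, six levels.

On C7 sit two methyl groups, on C8 an isobutyl group, on C4 one hydrogen, and O1 is bonded to C4 and C7. The ring as drawn has four members: O1, C4, C8 and C7. The full step: `CC(C)C[C:8]1=[CH:4][O:1][C:7]1(C)C>>CC(C)C[C:8]([CH:4]=[O:1])=[C:7](C)C`.

Reading across the arrow, O1-C7 breaks. O1-C4 rises to a double bond, C8-C7 rises to a double bond, and C4-C8 drops to a single bond. On the right the ring is gone: C8 holds the isobutyl group and the carbonyl carbon C4, and C7 keeps both methyl groups.

As drawn, from left to right, this step is a four-electron ring opening of a 2H-oxete.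

The saddle point and the minima on both sides were optimised at B3LYP-D3(BJ)/def2-SVP. Every other level in these notes is a single point on those structures. Open questions: how high is the barrier, what reaction energy goes with it, and how far do the two numbers differ from one level to the next?

Unless something else is named, an energy here is an electronic energy at B3LYP-D3(BJ)/def2-SVP in the gas phase and a barrier is counted from the reactant at its lowest located minimum. The calculation gives a barrier of 25.8 kcal/mol above the reactant at its lowest located minimum, in electronic energy at B3LYP-D3(BJ)/def2-SVP in the gas phase. For the two ends of the step, the companion number is a -22.7 kcal/mol reaction energy between the reactant and the product, each at its lowest located minimum, in electronic energy at B3LYP-D3(BJ)/def2-SVP in the gas phase.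

Functionals on the same basis set come next. The first single point brings a barrier of 26.6 kcal/mol above the reactant at its lowest located minimum, in electronic energy at B3LYP/def2-SVP//B3LYP-D3(BJ)/def2-SVP in the gas phase. Beside it stands a -21.6 kcal/mol reaction energy between the reactant and the product, each at its lowest located minimum, in electronic energy at B3LYP/def2-SVP//B3LYP-D3(BJ)/def2-SVP in the gas phase. Going from B3LYP-D3(BJ)/def2-SVP to B3LYP/def2-SVP//B3LYP-D3(BJ)/def2-SVP, in electronic energy in the gas phase, moves the barrier, counted from the reactant at its lowest located minimum, by 0.8 kcal/mol: the two values count as about the same.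

The second single point brings a barrier of 29.7 kcal/mol above the reactant at its lowest located minimum, in electronic energy at PBE0-D3(BJ)/def2-SVP//B3LYP-D3(BJ)/def2-SVP in the gas phase. For the ring-opened product, the entry is a -18.2 kcal/mol reaction energy between the reactant and the product, each at its lowest located minimum, in electronic energy at PBE0-D3(BJ)/def2-SVP//B3LYP-D3(BJ)/def2-SVP in the gas phase. Going from B3LYP-D3(BJ)/def2-SVP to PBE0-D3(BJ)/def2-SVP//B3LYP-D3(BJ)/def2-SVP, in electronic energy in the gas phase, raises the barrier, counted from the reactant at its lowest located minimum, by 3.9 kcal/mol.

Now the levels with other basis sets, one at a time. What does each give for the same structures? The first of them yields a barrier of 33.3 kcal/mol above the reactant at its lowest located minimum, in electronic energy at M06-2X/6-31G(d)//B3LYP-D3(BJ)/def2-SVP in the gas phase. Its partner is a -18.8 kcal/mol reaction energy between the reactant and the product, each at its lowest located minimum, in electronic energy at M06-2X/6-31G(d)//B3LYP-D3(BJ)/def2-SVP in the gas phase. Going from B3LYP-D3(BJ)/def2-SVP to M06-2X/6-31G(d)//B3LYP-D3(BJ)/def2-SVP, in electronic energy in the gas phase, raises the barrier, counted from the reactant at its lowest located minimum, by 7.5 kcal/mol.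

Another basis set and another functional give a barrier of 29.1 kcal/mol above the reactant at its lowest located minimum, in electronic energy at ωB97X-D/6-311+G(d,p)//B3LYP-D3(BJ)/def2-SVP in the gas phase. Alongside comes a -19.7 kcal/mol reaction energy between the reactant and the product, each at its lowest located minimum, in electronic energy at ωB97X-D/6-311+G(d,p)//B3LYP-D3(BJ)/def2-SVP in the gas phase. Going from B3LYP-D3(BJ)/def2-SVP to ωB97X-D/6-311+G(d,p)//B3LYP-D3(BJ)/def2-SVP, in electronic energy in the gas phase, raises the barrier, counted from the reactant at its lowest located minimum, by 3.3 kcal/mol.

The last entry in these notes is a barrier of 29.5 kcal/mol above the reactant at its lowest located minimum, in electronic energy at ωB97M-V/def2-TZVP//B3LYP-D3(BJ)/def2-SVP in the gas phase. With it goes a -18.5 kcal/mol reaction energy between the reactant and the product, each at its lowest located minimum, in electronic energy at ωB97M-V/def2-TZVP//B3LYP-D3(BJ)/def2-SVP in the gas phase. Going from B3LYP-D3(BJ)/def2-SVP to ωB97M-V/def2-TZVP//B3LYP-D3(BJ)/def2-SVP, in electronic energy in the gas phase, raises the barrier, counted from the reactant at its lowest located minimum, by 3.7 kcal/mol.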